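Bonds to make and break, read off by atom label from the reaction as drawn: `c1ccc(C[N:9]=[N+:7]=[N-:3])cc1.COC[CH:4]=[CH2:6]>>COC[C@H:4]1[N:3]=[N:7][N:9](Cc2ccccc2)[CH2:6]1`. The step drawn here, read from left to right, is a 1,3-dipolar cycloaddition of an azide to an alkene. Two bonds have to form, N9-C6 and N3-C4, and no bond breaks outright: neither molecule loses an atom. The azide is benzyl azide. Its chain of three nitrogens runs N9, N7, N3. N9 carries the benzyl group, a methylene joined to a benzene ring of six carbons. N7 in the middle bears the formal positive charge, and N3 at the open end bears the formal negative charge and has no substituent. N9-N7 and N7-N3 are both drawn as double bonds. The alkene is allyl methyl ether, and its double bond is C4-C6. C6 is the terminal carbon, a methylene with two hydrogens and nothing else on it. C4 carries one hydrogen and a methoxymethyl group, a methylene linked through oxygen to a methyl. None of the bonds of that ether oxygen change. As drawn, N9, the nitrogen with the benzyl group, pairs with the methylene end C6, and N3, the bare nitrogen, pairs with C4, the carbon with the substituent. C6-C4 drops to a single bond. N9-N7 drops to a single bond. N3-N7 is drawn as a double bond on both sides of the arrow. New in the product is a ring of five atoms, C4, N3, N7, N9 and C6, with both formal charges gone. C4 now bears N3 as well as its hydrogen and the methoxymethyl group, and it is drawn as a stereocentre with one configuration. N9 bears the benzyl group and C6. On geometries from B3LYP-D3(BJ)/def2-SVP throughout: electronic energies in the gas phase, with barriers from the separated molecules. Between B3LYP-D3(BJ)/def2-SVP and ωB97M-V/def2-TZVP this step's barrier moves by +7.8 kcal/mol: from 10.1 kcal/mol to 17.9 kcal/mol. Of its class 443 steps are computed alike: for them that move has a median of +6.3 kcal/mol, and eight of ten lie between +5.4 kcal/mol and +7.2 kcal/mol: this step lies over the upper end of that span. What to allow for on a next step of this class computed alike: 0.9 kcal/mol around the barrier at B3LYP-D3(BJ)/def2-SVP with the class's median added, as in eight of ten or more of these steps. Tried on this step: 16.4 kcal/mol expected, 17.9 kcal/mol found at ωB97M-V/def2-TZVP: off by 1.5 kcal/mol, outside the allowance.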